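What has to be known at the outset is what is drawn: `[CH:7]#[N+:6][CH2-:2].COc1cccc(C[C:8]#[CH:3])c1>>COc1cccc(C[C:8]2=[CH:3][CH2:2][N:6]=[CH:7]2)c1`.

The forecaster thought of a highly reactive dipole whose occupied frontier orbital should be large at the formally anionic end C2, but was probably mistaken to single out that end, as the orbital is usually held to be larger at the nitrile carbon C7. As drawn, from left to right, this step is a 1,3-dipolar cycloaddition of a nitrile ylide to an alkyne. Partner A is `[CH:7]#[N+:6][CH2-:2]`, which bears C2, N6 and C7, and partner B is `[CH:3]#[C:8]Cc1cccc(OC)c1`, which bears C3 and C8. C3 is the terminal alkyne carbon and carries a hydrogen. C8 carries a methylene group, and that methylene joins the benzene ring with its methoxy group. The product holds a five-membered ring. The bonds that form are C2-C3 and C7-C8.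

What should the dipole do to this alkyne? The forecaster judged that the methylene group on C8 would leave the alkyne essentially unactivated. Taking C2 rather than C7 for the nucleophilic end, probably wrongly, it reasoned that C2 should attack the terminal carbon C3, and that C7 would bond only later along the path. From that the forecaster concluded that C2-C3 should be the shorter forming bond at the transition state, and that C7-C8 should be the longer.

And what should the climb cost? The forecaster reasoned that such a reactive dipole should keep the electronic barrier low, and that joining two molecules should add a large penalty in free energy. It reasoned that bending the alkyne toward the ring geometry should add a further cost. Where on the path should the saddle point stand? The forecaster argued that a strongly exergonic ring closure and a low intrinsic barrier should place it early, with both forming bonds long.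

Each of these questions now needs a number, and each number needs a stated footing. The footing is this: the level is ωB97M-V/def2-TZVP//B3LYP-D3(BJ)/def2-SVP in the gas phase, the energies are given in free energy (harmonic, 1 M) and a barrier is counted from the separated molecules, unless something else is named. How far apart are the two ends of the path? The drawn change carries a reaction energy of -78.6 kcal/mol in free energy (harmonic, 1 M) between the separate, relaxed molecules of the two sides at ωB97M-V/def2-TZVP//B3LYP-D3(BJ)/def2-SVP in the gas phase. What stands between those ends? The calculation finds a barrier of 18.8 kcal/mol in free energy (harmonic, 1 M) above the separated molecules at ωB97M-V/def2-TZVP//B3LYP-D3(BJ)/def2-SVP in the gas phase. The blind forecast of 20.0 kcal/mol for the barrier in free energy (harmonic, 1 M) above the separated molecules at ωB97M-V/def2-TZVP//B3LYP-D3(BJ)/def2-SVP in the gas phase lies 1.2 kcal/mol over the calculated value and counts as a hit.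

The geometry of the saddle point is the next thing to ask about. At the terminal alkyne carbon, the optimised structure has C2-C3 measuring 2.47 Å at the transition state. The forecast of 2.20 Å for C2-C3 is 0.27 Å shorter than the calculated value. The other forming bond faces the same question, and the computed structure has C7-C8 measuring 2.43 Å. The forecast of 2.60 Å for C7-C8 is 0.17 Å longer than the calculated value. Set side by side, C7-C8 at the transition state, 2.43 Å, is shorter than C2-C3, 2.47 Å. For a yardstick, the product has C2-C3 measuring 1.50 Å at the product end of the path and C7-C8 measuring 1.48 Å.

How much bond exists at those distances takes another measure. For that, by bond order is meant the Wiberg bond order in the IAO basis, by charge the IAO charge, at B3LYP-D3(BJ)/def2-SVP. The bond order of C7-C8 at the transition state, 0.21, and that of C2-C3, 0.22, are about the same. The bonds inside the two partners carry a C8-C3 bond order of 2.64 at the transition state and an N6-C2 bond order of 1.47.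

Does charge cross between the partners on the way up? Partner A has given up 0.09 e of charge at the transition state, and partner B has taken up 0.09 e of charge at the transition state. Do the frontier orbitals of the separate partners single out one direction of electron flow? The gap from the HOMO of partner A to the LUMO of partner B at B3LYP-D3(BJ)/def2-SVP, 5.6 eV, and the gap from the HOMO of partner B to the LUMO of partner A at B3LYP-D3(BJ)/def2-SVP, 5.6 eV, are about the same.

How much of the journey has been covered at the saddle point? C2-C3 has covered 21% of the way to its product bond order at the transition state, and C7-C8 has covered 19% of the way to its product bond order. The two forming bonds have made 20% of their change in bond order on average. The calculation also gives a synchronicity of 0.96 at the transition state. At the transition state, C2-C3 and C7-C8 are about equally far along. Along the path C2-C3 and C7-C8 change together, and the path has a single stage. On the position of the saddle point, the blind forecast that the transition state would be early holds: the saddle point is early.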